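On seeing `O[CH:5](O)[CH2:2][NH:3][CH:4](O)[OH:1]` drawn beside its three fragments, the forecaster pictured a ring of atoms passing a hydrogen round. The drawing supports the bookkeeping. H1 sits on O1, O1 is bonded to C4, C4 to N3, N3 to C2, and C2 to C5, the carbon that carries two hydroxyl groups. In the step O1-H1 breaks and C5-H1 forms, so the hydrogen crosses from oxygen to carbon. C4-N3 breaks and C5-C2 breaks as well. What leaves is `[O:1]=[CH:4]O` from the C4 end, `C=N` from the middle and `O[CH2:5]O` from the C5 end.

The forecaster reasoned that handing a hydrogen from oxygen to carbon should be a demanding move. In the forecaster's view the hydrogen would have to leave a polar bond and arrive at a carbon that could only take it up as C5-C2 stretches. It thought the two hydroxyl groups on C5 would give no real help, since their lone pairs should work against the negative character building on that carbon. The forecaster argued that N3 would assist on the other side by taking up its new double bond to C2 readily, and that the hydroxyl group on C4 would steady the acid fragment as it appears. Weighing these, the forecaster expected a barrier of the size it thought usual for fragmentations of this cyclic kind that have no special push behind them. For the geometry it expected C5-C2 to be stretched a good way at the top of the climb, with H1 roughly midway between O1 and C5. The forecaster judged the step to be close to even in energy and the bond changes to run evenly, so it expected the transition state to be central.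

Now to the optimised saddle point, where the reacting atoms form a ring of six atoms. The hydrogen comes up for inspection at once. On the oxygen side the structure starts with O1-H1 measuring 0.97 Å at the reactant end of the path, and at the top of the path it has O1-H1 measuring 1.29 Å at the transition state. Toward carbon, the calculation finds C5-H1 measuring 1.34 Å. The forecast of 1.40 Å for C5-H1 was 0.06 Å too long, which counts as a hit. The motion along the reaction coordinate carries a single imaginary frequency of 1419i cm-1. Within that motion, of the stretching of the four forming and breaking bonds in the imaginary mode, O1-H1 makes up 54%, and of the stretching of the four forming and breaking bonds in the imaginary mode, C5-H1 makes up 45%.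

The carbon skeleton is the next thing to look at. The chain begins with C5-C2 measuring 1.54 Å at the reactant end of the path, and the saddle point has C5-C2 measuring 2.25 Å at the transition state. On this carbon-carbon distance, the forecast of 2.10 Å for C5-C2 was 0.15 Å too short, which counts as a hit. The bond from C4 to nitrogen goes from C4-N3 measuring 1.41 Å at the reactant end of the path to C4-N3 measuring 1.56 Å at the transition state.

How far has each bond come? A word on terms: by bond order is meant the Wiberg bond order in the IAO basis, by charge the IAO charge, at B3LYP-D3(BJ)/def2-SVP. For the skeleton, C5-C2 stands at 71% of its change in bond order at the transition state, whereas C4-N3 stands at 27% of its change in bond order. These two bond changes run less evenly than the forecaster expected. For the hydrogen, O1-H1 stands at 57% of its change in bond order, and C5-H1 stands at 50% of its change in bond order. Over the whole set, on average the four forming and breaking bonds stand at 51% of their change in bond order. As to where the saddle point lies on the path, the blind forecast that the transition state would be central holds: the transition state is central.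

That leaves the height of the climb and the energy change of the step. The convention is this: unless something else is named, an energy here is an electronic energy at ωB97M-V/def2-TZVP on geometries from B3LYP-D3(BJ)/def2-SVP in the gas phase, and a barrier is counted from the minimum at the reactant end of the path. From end to end the fragmentation comes with a 14.3 kcal/mol reaction energy in electronic energy between the minima at the two ends of the path at ωB97M-V/def2-TZVP//B3LYP-D3(BJ)/def2-SVP in the gas phase. At this level and between these minima, the step is more uphill than the forecaster's guess of close to even in energy. Two other functionals were tried on the same structures; one gives a 67.5 kcal/mol barrier in electronic energy above the minimum at the reactant end of the path at B3LYP-D3(BJ)/def2-SVP in the gas phase. The other gives a 71.1 kcal/mol barrier in electronic energy above the minimum at the reactant end of the path at M06-2X/def2-TZVP//B3LYP-D3(BJ)/def2-SVP in the gas phase. The reference method yields a 70.9 kcal/mol barrier in electronic energy above the minimum at the reactant end of the path at ωB97M-V/def2-TZVP//B3LYP-D3(BJ)/def2-SVP in the gas phase. The blind forecast of 43.0 kcal/mol for the barrier in electronic energy above the minimum at the reactant end of the path at ωB97M-V/def2-TZVP//B3LYP-D3(BJ)/def2-SVP in the gas phase was 27.9 kcal/mol too low.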